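Reading the groups off the drawing first, in `C[C:6](C)=[C:8]=O.C1[CH:3]=[CH:4]1>>C[C:6]1(C)[C:8](=O)[C@@H:3]2C[C@H:4]12`: C6 carries two methyl groups, C8 carries the ketene oxygen, and C3 and C4 each carry one hydrogen. The step drawn here, read from left to right, is a [2+2] cycloaddition of a ketene with an alkene to a cyclobutanone. On the left stand two molecules. `C[C:6](C)=[C:8]=O` is the ketene, with C6 and C8 joined by a double bond. `[CH:4]1=[CH:3]C1` is cyclopropene, a three-membered ring with one double bond and a methylene as its third corner. On the right stands one molecule, `C[C:6]1(C)[C:8](=O)[C@@H:3]2C[C@@H:4]21`: a cyclobutanone sharing one edge with a three-membered ring. Two bonds form, C6-C4 and C8-C3. Nothing breaks outright as drawn. C6-C8 drops to a single bond, and C3-C4 drops to a single bond. In the product C3 and C4 are the two atoms the rings share, both drawn as stereocentres. Geometries, harmonic frequencies and energies are all computed at B3LYP-D3(BJ)/def2-SVP in the gas phase; the two reaction energies told here are taken between the separate, relaxed molecules of the two sides, as the product side's energy less the reactant side's; in this class two molecules become one; 298.15 K, every species an ideal gas at 1 atm. This step's reaction energy is -56.0 kcal/mol in electronic energy and -38.5 kcal/mol in free energy: a correction of +17.5 kcal/mol. The entropy term alone comes to +14.1 kcal/mol: the product is one molecule where two moved and turned freely, and that motion is now vibration; beside the entropy term stands +3.4 kcal/mol of zero-point energy and thermal enthalpy. Class aside, over 22,021 computed steps in which two molecules become one, none larger than 28 non-hydrogen atoms, around a median of +18.1 kcal/mol, four in five of the corrections lie from +16.1 kcal/mol to +19.7 kcal/mol; for a similar step of a class not counted here: add 18.1 kcal/mol to its electronic reaction energy; margin 2.0 kcal/mol. That margin comes from the classes counted, most of them cycloadditions, and does not hold for every class: many steps that join two molecules add only about 15 kcal/mol. In this one class 85 steps are counted: median correction +17.1 kcal/mol, four fifths of them between +16.0 kcal/mol and +18.3 kcal/mol; this step lies inside that range. Knowing the class sharpens the estimate: add 17.1 kcal/mol to the electronic reaction energy of a further step to reach the one in free energy, margin 1.2 kcal/mol, that range's farthest reach from its median; the margins told here describe the correction's spread, not the reaction energy's accuracy. For this step the coarser estimate is -37.9 kcal/mol, the computed value -38.5 kcal/mol: 0.6 kcal/mol away, inside the coarser rule's margin of 2.0 kcal/mol. Worked with the class's median, -56.0 kcal/mol plus 17.1 kcal/mol comes to -38.9 kcal/mol, 0.4 kcal/mol from the computed -38.5 kcal/mol, inside the class's margin of 1.2 kcal/mol; on this step the class's rule is the closer of the two.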